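`CC(=O)/[CH:5]=[N+:6](/C)[O-:9].CO/[CH:1]=[CH:7]/C`

The ring where the bonds change has five atoms at the saddle point, C5, N6, O9, C1 and C7, and they come from the reaction `CC(=O)/[CH:5]=[N+:6](/C)[O-:9].CO/[CH:1]=[CH:7]/C>>CO[C@@H:1]1[O:9][N:6](C)[C@@H:5](C(C)=O)[C@H:7]1C`. The step drawn here, read from left to right, is a 1,3-dipolar cycloaddition of a nitrone to an alkene.

I read the left side atom by atom. C5 carries a hydrogen and the carbonyl group, and it is double-bonded to N6. N6 carries a methyl group and a formal positive charge. O9 sits on N6 with a formal negative charge. Now the partner. C1 carries the methoxy group, C7 carries a methyl group, and the two share a double bond. I pair the ends. C5-C7 forms. O9-C1 forms. That makes two new bonds, and the product holds a five-membered ring. C5-N6 drops to a single bond. C7-C1 drops to a single bond. I am done with the drawing.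

The saddle point in question is exo, with the acetyl carbonyl group s-trans to the reacting C5-N6 double bond. It and the minima on both sides were optimised at B3LYP-D3(BJ)/def2-SVP. Every other level here is a single point on those geometries. So I have two questions. How high is the barrier at each level? And how far apart do the levels put it?

What follows is electronic energy at B3LYP-D3(BJ)/def2-SVP in the gas phase, with each barrier counted from the separated molecules, wherever nothing else is named.

I take the shifts before the barriers, and the dispersion term comes up at once. At B3LYP-D3(BJ)/def2-SVP, in electronic energy, the D3(BJ) dispersion term lowers the barrier, counted from the separated molecules, by 10.1 kcal/mol.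

Now I change level, one functional at a time, and within it one basis set at a time. I begin with ωB97X-D/def2-SVP: with B3LYP-D3(BJ)/def2-SVP as the reference, ωB97X-D/def2-SVP//B3LYP-D3(BJ)/def2-SVP gives a barrier, counted from the separated molecules, that is 2.7 kcal/mol higher, in electronic energy in the gas phase. I keep that functional and take the next basis set: with B3LYP-D3(BJ)/def2-SVP as the reference, ωB97X-D/def2-TZVP//B3LYP-D3(BJ)/def2-SVP gives a barrier, counted from the separated molecules, that is 8.5 kcal/mol higher, in electronic energy in the gas phase. One more basis set remains for it: with B3LYP-D3(BJ)/def2-SVP as the reference, ωB97X-D/6-311+G(d,p)//B3LYP-D3(BJ)/def2-SVP gives a barrier, counted from the separated molecules, that is 5.8 kcal/mol higher, in electronic energy in the gas phase. Then comes the other functional: with B3LYP-D3(BJ)/def2-SVP as the reference, M06-2X/6-311+G(d,p)//B3LYP-D3(BJ)/def2-SVP gives a barrier, counted from the separated molecules, that is 3.9 kcal/mol higher, in electronic energy in the gas phase.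

Those are the shifts. Now I want the barriers themselves, in the same order. The geometry's own level stands at a barrier of 8.3 kcal/mol in electronic energy above the separated molecules at B3LYP-D3(BJ)/def2-SVP in the gas phase. Its partner level gives a barrier of 18.4 kcal/mol in electronic energy above the separated molecules at B3LYP/def2-SVP//B3LYP-D3(BJ)/def2-SVP in the gas phase. Next on my list is a barrier of 11.0 kcal/mol in electronic energy above the separated molecules at ωB97X-D/def2-SVP//B3LYP-D3(BJ)/def2-SVP in the gas phase. After it I write down a barrier of 16.8 kcal/mol in electronic energy above the separated molecules at ωB97X-D/def2-TZVP//B3LYP-D3(BJ)/def2-SVP in the gas phase. Then I note a barrier of 14.1 kcal/mol in electronic energy above the separated molecules at ωB97X-D/6-311+G(d,p)//B3LYP-D3(BJ)/def2-SVP in the gas phase. The list closes with a barrier of 12.2 kcal/mol in electronic energy above the separated molecules at M06-2X/6-311+G(d,p)//B3LYP-D3(BJ)/def2-SVP in the gas phase.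

One end of the path is still open. What separates the two sides of the reaction at each level? I keep the order. I start from a reaction energy of -30.7 kcal/mol in electronic energy between the separate, relaxed molecules of the two sides at B3LYP-D3(BJ)/def2-SVP in the gas phase. Beside it I put a reaction energy of -22.3 kcal/mol in electronic energy between the separate, relaxed molecules of the two sides at B3LYP/def2-SVP//B3LYP-D3(BJ)/def2-SVP in the gas phase. Then comes a reaction energy of -38.7 kcal/mol in electronic energy between the separate, relaxed molecules of the two sides at ωB97X-D/def2-SVP//B3LYP-D3(BJ)/def2-SVP in the gas phase. The next entry is a reaction energy of -32.0 kcal/mol in electronic energy between the separate, relaxed molecules of the two sides at ωB97X-D/def2-TZVP//B3LYP-D3(BJ)/def2-SVP in the gas phase. I add a reaction energy of -34.3 kcal/mol in electronic energy between the separate, relaxed molecules of the two sides at ωB97X-D/6-311+G(d,p)//B3LYP-D3(BJ)/def2-SVP in the gas phase. My final entry is a reaction energy of -37.4 kcal/mol in electronic energy between the separate, relaxed molecules of the two sides at M06-2X/6-311+G(d,p)//B3LYP-D3(BJ)/def2-SVP in the gas phase. Endo and exo go by the alkene's methyl group here, and not by its ether group.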